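`CC(C)/[CH:7]=[S+:8]/[O-:4].C[C:9]#[C:2]Br`

Two new bonds have to be made here: C7-C2 forms and O4-C9 forms. No bond breaks outright. C7-S8 drops to a single bond, and C2-C9 drops from a triple to a double bond.

One molecule is `CC(C)/[CH:7]=[S+:8]/[O-:4]`. Its carbon C7 carries one hydrogen and one isopropyl group and is double-bonded to the sulfur S8. S8 in turn carries the oxygen O4. As drawn, S8 has a formal plus charge and O4 a formal minus charge, and the isopropyl group stands trans to O4.

The other molecule is `C[C:9]#[C:2]Br`, a three-carbon chain with a triple bond between C9 and C2. C9 carries a methyl group, and C2 carries a bromine atom.

Now pair up the ends. The carbon end of the first molecule, C7, meets the bromine-bearing carbon C2. Its oxygen end, O4, meets the methyl-bearing carbon C9.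

The product is `CC(C)[C@@H:7]1[S:8][O:4][C:9](C)=[C:2]1Br`. It contains a ring of five atoms, running from C7 to S8, from S8 to O4, from O4 to C9, from C9 to C2, and from C2 back to C7. The ring holds one carbon-carbon double bond, between C9 and C2, and the formal charges on S8 and O4 are gone. Each group stays on the carbon it started on. The methyl group stands on C9 and the bromine on C2, at the two ends of that ring double bond. C7 is now a saturated ring carbon bearing the hydrogen and the isopropyl group, bonded to both S8 and C2, and it is the one stereocentre of the product. In the ring, S8 is bonded to C7 and O4 and carries no further atom.

A card of this reaction's class is counted over 39 reactions that we have computed ourselves, each with a path that joins its two ends; each is, as drawn, a 1,3-dipolar cycloaddition of a sulfine (a thiocarbonyl oxide) to an alkyne; all of them pair a thiocarbonyl S-oxide with an internal alkyne, and vary in the group trans to the oxygen on the thiocarbonyl S-oxide's hydrogen-bearing carbon and in the group on the triple bond across from the methyl group. A barrier counts from the separated molecules; all energies are electronic, at ωB97M-V/def2-TZVP//B3LYP-D3(BJ)/def2-SVP in the gas phase. Eight of ten barriers of the card lie between 17.9 kcal/mol and 24.1 kcal/mol; the median is 21.2 kcal/mol. The card's test on itself: each member is left out in turn and given the median of the others; the mean absolute error is 2.0 kcal/mol, and 49% of the estimates lie within two kcal/mol. The card's estimate for this reaction, made without it, comes to 21.3 kcal/mol. Computed for this reaction itself, the barrier is 20.1 kcal/mol. That lies inside the span of the card's middle eight tenths. The estimate is 1.2 kcal/mol too high; this miss is smaller than the card's mean error, 2.0 kcal/mol. At the saddle point, C7-C2 measures 2.16 Å to 2.31 Å in eight of ten of the card's reactions, 2.28 Å by the card's estimate and 2.28 Å in the calculation; O4-C9 measures 2.09 Å to 2.28 Å in eight of ten of the card's reactions, 2.20 Å by the card's estimate and 2.21 Å in the calculation. As judged by how far its bonds have changed, the saddle point is early.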